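What could the forecaster see, and what not? It saw the two drawn molecules, the product, the bonds that change and the method to be used. It saw no energy, no length and no bond order from the calculation.

Which molecule is which? Partner A is `C=[CH:1][NH2:2]`, which bears C1 and N2, and partner B is `N/[CH:9]=[CH:4]\O`, which bears C4 and C9. The whole reaction is `C=[CH:1][NH2:2].N/[CH:9]=[CH:4]\O>>C=[CH:1][C@@H:9](N)[C@@H:4](O)[NH2:2]`. In the drawing, C9-C1 forms and C4-N2 forms, while N2-C1 breaks. The amino group therefore moves from one molecule to the other, and the terminal double bond next to C1 stays as drawn. The reacting atoms C1, N2, C4 and C9 make up a ring of four atoms at the transition state.

How did the forecaster arrive at a barrier? The forecaster reasoned that an exchange among four centres would lack a helpful orbital arrangement and should cost a great deal of energy. The forecaster thought that both double bonds carry electron-giving groups, so that the two molecules would offer each other little support for a separation of charge. The forecaster argued that the hydroxyl group should make C4 a tolerable place for nitrogen to attack, and that the amino group on C9 would help C9 as it reaches for C1. These two aids were expected to moderate the cost somewhat.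

How did it arrive at the lengths and at the place of the transition state? The forecaster assumed that the two new bonds would be partly made to roughly equal extents. It reasoned that the carbon-carbon contact should be the longer of the two, since such a bond would be longer at rest as well. The forecaster pictured the breaking bond as stretched but still present, so it expected a transition state in the middle of the path.

What does the optimised saddle point look like? The carbon-carbon contact comes first, and the structure has C9-C1 at 1.65 Å at the transition state. Here the forecast of 2.15 Å for C9-C1 is 0.50 Å longer than the calculated value. The product end of the path shows C9-C1 at 1.50 Å at the product end of the path.

And the bond from nitrogen to the other molecule? The same structure has C4-N2 at 1.95 Å at the transition state. The forecast of 2.05 Å for C4-N2 is 0.10 Å longer than the calculated value and counts as a hit. The guess that C9-C1 would be the longer of the two new bonds, however, does not hold. For the old bond of the nitrogen atom, N2-C1 at the transition state, 1.54 Å, is shorter than C4-N2, 1.95 Å.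

How far have the bonds come? A word on the measures is needed: the bond orders are of Wiberg's kind, in the IAO basis and the charges are IAO charges, at B3LYP-D3(BJ)/def2-SVP. By these measures C9-C1 has covered 78% of the way to its product bond order at the transition state, and C4-N2 has covered 47% of the way to its product bond order. The two new bonds are thus less equally advanced than the forecaster assumed. For the bond that breaks, N2-C1 has covered 30% of the way to its product bond order. Over the set, the three forming and breaking bonds have made 52% of their change in bond order on average. On the place of the saddle point along the path, the blind forecast that the transition state would be central holds: the transition state is central.

What does it cost to bring each molecule into shape? The convention for the energies goes in front: energies are given in electronic energy at ωB97M-V/def2-TZVP//B3LYP-D3(BJ)/def2-SVP in the gas phase, unless something else is named, and a barrier is counted from the separated molecules. The analysis of the two fragments finds that the electronic distortion energy of partner B at B3LYP-D3(BJ)/def2-SVP in the gas phase, 25.9 kcal/mol, is smaller than that of partner A, 45.6 kcal/mol. Against this stands an electronic interaction energy of -18.1 kcal/mol between the two distorted partners at the transition state at B3LYP-D3(BJ)/def2-SVP in the gas phase.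

How high is the barrier? The geometry level itself yields a barrier in electronic energy above the separated molecules at B3LYP-D3(BJ)/def2-SVP in the gas phase that comes to 53.3 kcal/mol. A second functional has a barrier in electronic energy above the separated molecules at M06-2X/def2-TZVP//B3LYP-D3(BJ)/def2-SVP in the gas phase that comes to 58.8 kcal/mol. The reference level returns a barrier in electronic energy above the separated molecules at ωB97M-V/def2-TZVP//B3LYP-D3(BJ)/def2-SVP in the gas phase that comes to 57.8 kcal/mol. Set against that number, the blind forecast of 45.0 kcal/mol for the barrier in electronic energy above the separated molecules at ωB97M-V/def2-TZVP//B3LYP-D3(BJ)/def2-SVP in the gas phase lies 12.8 kcal/mol under the calculated value.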